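`CS[C:5](=[S:7])[O:4][CH2:1][CH2:9]C[Si](C)(C)C>>CS[C:5]([SH:7])=[O:4].C[Si](C)(C)C[CH:9]=[CH2:1]`

`CS[C:5](=[S:7])[O:4][CH2:1][CH2:9]CC#N>>CS[C:5]([SH:7])=[O:4].N#CC[CH:9]=[CH2:1]`

Each of the two reactions drawn here, read from left to right, is a Chugaev elimination.

Both starting materials are xanthate esters with the same working end. C5 carries a methylthio group, a thiocarbonyl sulfur S7 and an oxygen O4, and O4 ties C5 to the carbon chain at C1. C1 is a methylene carbon joined to C9, and C9 bears the hydrogen H9.

The same bonds change in both reactions. S7 takes up H9: H9-S7 forms and H9-C9 breaks. C1-O4 breaks in the same step. C9-C1 rises to a double bond, O4-C5 rises to a double bond, and C5-S7 drops to a single bond.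

One group differs, and it sits on C9, at one end of H9-C9, the bond that breaks. In the (trimethylsilyl)methyl member, that group is a methylene carrying a trimethylsilyl group. In the cyanomethyl member, it is a methylene carrying a cyano group.

Each reaction gives two products. One is common to both: C5 now holds a carbonyl oxygen O4, the methylthio group and a thiol sulfur S7 bearing the former H9. The other is a terminal alkene with C1 as its methylene end: allyltrimethylsilane from the (trimethylsilyl)methyl member and allyl cyanide from the cyanomethyl member.

The level and the medium stay the same throughout: B3LYP-D3(BJ)/def2-SVP, in the gas phase; a gap is called only where it is larger than 1.0 kcal/mol; either member's barrier starts from the reactant at its lowest located minimum; both kinds of energy rest on the geometries computed at B3LYP-D3(BJ)/def2-SVP, and the harmonic frequencies are computed there too; 298.15 K and 1 atm, ideal gas, are the conditions of the free energies.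

In electronic energy the calculation gives 40.1 kcal/mol for the (trimethylsilyl)methyl member and 41.0 kcal/mol for the cyanomethyl member; with 0.9 kcal/mol between the two, the barriers are too close to call.

The (trimethylsilyl)methyl member's barrier stands at 33.8 kcal/mol and the cyanomethyl member's at 35.1 kcal/mol in free energy, a gap of 1.3 kcal/mol with the (trimethylsilyl)methyl member as the lower.

Going from electronic energy to free energy, the barrier of the (trimethylsilyl)methyl member moves by -6.3 kcal/mol, that of the cyanomethyl member by -5.9 kcal/mol; the gap, the cyanomethyl member's barrier less the (trimethylsilyl)methyl member's, goes from +0.9 kcal/mol to +1.3 kcal/mol: a move of 0.4 kcal/mol.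

Across 75 counted pairs of 92 reactions in this class, by size, the median move is 5.2 kcal/mol for a barrier and 0.6 kcal/mol for a gap, and eight gaps of ten move by 1.2 kcal/mol or less; where the gap is called in electronic energy, in 56 pairs, the order holds in free energy in 46, turns in none and is too close to call in 10; the count holds this pair too.

Where a further pair of the class comes in, the gap in free energy is estimated as the gap in electronic energy, plus or minus 1.2 kcal/mol in eight cases of ten; the barriers themselves move at least twice as far: 5.2 kcal/mol in the median against 0.6 kcal/mol; none of these numbers says how accurate the harmonic treatment is.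

This pair's own move of the gap, 0.4 kcal/mol, lies within the 1.2 kcal/mol of eight in ten; in electronic energy the two are too close to call; in free energy the (trimethylsilyl)methyl member has the lower barrier.

How often such an estimate holds was counted on some computed cases of the class; for further cases it may hold less often.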